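Before trusting any number, what does the drawing itself fix? The reaction is `O=C1CC[N+:2](=[CH2:3])[N-:1]1.C1COC([C:8]#[CH:4])O1>>O=C1CC[N:2]2[CH2:3][CH:4]=[C:8](C3OCCO3)[N:1]12`. One partner is a five-membered ring that holds a carbonyl group. N1 carries the negative formal charge and stands next to the carbonyl carbon. N2 carries the positive charge and the methylene group C3. In the other partner, C4 bears only hydrogen, while C8 bears the dioxolane ring through its acetal carbon. The new bonds are C3-C4 and N1-C8, and C3-N2 drops to a single bond and C4-C8 to a double bond. The product holds two fused five-membered rings.

The step drawn here, read from left to right, is a 1,3-dipolar cycloaddition of an azomethine imine to an alkyne.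

What has to be known first is the cost of reaching the saddle point. From the structures one would expect the carbonyl group to spread the negative charge on N1 and to make the dipole less reactive. That should push the barrier up a little. The forecaster reasoned that the unsubstituted methylene end would keep the cost of distortion low. For the energy of the whole step, the forecaster argued that a triple bond and the pi system of the dipole would be traded for two new sigma bonds and a conjugated double bond. It reasoned that part of the gain would be lost with the delocalization of the dipole and a slight pyramidalization at nitrogen.

So how high is the barrier, and counted from where? Unless something else is named, barriers are counted from the complex of the two partners and given in electronic energy, in the gas phase, at ωB97M-V/def2-TZVP//B3LYP-D3(BJ)/def2-SVP. For this saddle point the calculation gives a 15.6 kcal/mol barrier above the complex of the two partners, in electronic energy at ωB97M-V/def2-TZVP//B3LYP-D3(BJ)/def2-SVP in the gas phase. The blind forecast of 16.0 kcal/mol for the barrier in electronic energy above the complex of the two partners at ωB97M-V/def2-TZVP//B3LYP-D3(BJ)/def2-SVP in the gas phase was 0.4 kcal/mol too high, which counts as a hit.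

But which kind of energy is meant by that figure? The enthalpy of activation is the enthalpy difference between the saddle point and its starting point, with zero-point and thermal vibrational terms included. That quantity comes to a 14.8 kcal/mol barrier above the complex of the two partners, in enthalpy at ωB97M-V/def2-TZVP//B3LYP-D3(BJ)/def2-SVP in the gas phase. Free energy brings a 17.9 kcal/mol barrier above the complex of the two partners, in free energy (harmonic, 1 M) at ωB97M-V/def2-TZVP//B3LYP-D3(BJ)/def2-SVP in the gas phase. What do the low modes contribute? Their treatment after Grimme leaves a 17.0 kcal/mol barrier above the complex of the two partners, in free energy (low modes after Grimme, 1 M) at ωB97M-V/def2-TZVP//B3LYP-D3(BJ)/def2-SVP in the gas phase.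

How much depends on the method, with the structures held fixed? Level after level on the same structures (the saddle point and the minima on both sides, from B3LYP-D3(BJ)/def2-SVP), the barrier in electronic energy above the complex of the two partners in the gas phase reads 13.0 kcal/mol at B3LYP-D3(BJ)/def2-SVP, 13.9 kcal/mol at B3LYP/6-31G(d), 14.8 kcal/mol at B3LYP-D3(BJ)/def2-TZVP, 15.8 kcal/mol at M06-2X/6-311+G(d,p) and 15.6 kcal/mol at ωB97M-V/def2-TZVP.

What does a surrounding continuum do? The barrier, counted from the complex of the two partners, moves by 0.4 kcal/mol on the way from the gas phase into the SMD (solvation model based on density) continuum model of toluene, at B3LYP-D3(BJ)/def2-SVP, in electronic energy: the two values count as about the same. A second solvent comes after that. The barrier, counted from the complex of the two partners, rises by 1.4 kcal/mol on the way from the gas phase into the SMD (solvation model based on density) continuum model of acetonitrile, at B3LYP-D3(BJ)/def2-SVP, in electronic energy.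

Where does the step lead? The calculation assigns a reaction energy of -52.1 kcal/mol between the minima at the two ends of the path, in electronic energy at ωB97M-V/def2-TZVP//B3LYP-D3(BJ)/def2-SVP in the gas phase. The blind forecast of -50.0 kcal/mol for the reaction energy in electronic energy between the minima at the two ends of the path at ωB97M-V/def2-TZVP//B3LYP-D3(BJ)/def2-SVP in the gas phase was 2.1 kcal/mol too high.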